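To the forecaster, the step looked like a group transfer in which a methyl carbon and a hydroxyl hydrogen change partners at once. The forecaster pictured six atoms closing a ring at the transition state, with a carbon as the migrating group where a hydrogen would be the usual one. The forecaster reasoned that a migrating methyl carbon would have to sit between its two partners in a partly bonded arrangement, and that carbon would accept such a bridge less willingly than hydrogen. The barrier was therefore expected to be high. The forecaster judged that the trade of a carbon-nitrogen double bond for a carbon-oxygen double bond should put the product a little below the reactant, but that this should not be enough to make the transition state early. The forecaster thought that the hydroxyl group would help the carbonyl group to form, and that the second nitrogen on the receiving carbon would steady positive character there. The forecaster concluded that neither effect would remove the cost of moving a carbon. The methyl carbon was expected to stand about equally distant from both partners. The proton was expected to be somewhat beyond the middle of its transfer to nitrogen. With making and breaking pictured in balance, the forecaster guessed a central transition state.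

The drawn structures fix what has to change. The reactant is `[H]/[N:3]=[CH:5]/NC[C:4](C)([OH:2])[CH3:9]` and the product is `C[C:4](CN[CH:5]([NH2:3])[CH3:9])=[O:2]`. In the reactant, C4 bears the hydroxyl oxygen O2 and the methyl carbon C9, while C5 is doubly bonded to N3. C5-C9 forms and C9-C4 breaks. N3-H2 forms and O2-H2 breaks. C4-O2 rises to a double bond, and C5-N3 drops to a single bond. The atoms O2, C4, C9, C5, N3 and H2 make up the ring of six atoms at the transition state.

The geometry of that ring comes next. The calculation gives lengths of 2.39 Å for C5-C9 and 1.05 Å for N3-H2 and 2.25 Å for C9-C4 and 1.66 Å for O2-H2 at the transition state. A word on the analysis is needed here: the charges are IAO charges and the bond orders are of Wiberg's kind, in the IAO basis, at B3LYP-D3(BJ)/def2-SVP on the data set's geometries. For the two bonds of the methyl carbon, the calculation gives a C5-C9 bond order of 0.28 at the transition state and a C9-C4 bond order of 0.40. For the two bonds of the hydrogen, it gives an N3-H2 bond order of 0.76 and an O2-H2 bond order of 0.14. On the shares of change on the carbon side: C5-C9 has made 29% of its change in bond order, and C9-C4 has made 59% of its change in bond order. On the hydrogen side: N3-H2 has made 81% of its change in bond order, and O2-H2 has made 84% of its change in bond order. Between the two transfers, N3-H2 is further along than C5-C9 at the transition state. Over the whole ring, on average the four forming and breaking bonds stand at 63% of their change in bond order at the transition state, and the calculation also gives a synchronicity of 0.80 at the transition state. The two bonds that change in order show a C4-O2 bond order of 1.53 at the transition state and a C5-N3 bond order of 1.37. The charges put C9 with a charge of -0.63 e between C4 with a charge of 0.32 e and C5 with a charge of 0.18 e.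

The remaining question is how high this saddle point stands. On the convention: energies are given in electronic energy at B3LYP-D3/TZVP in the gas phase, unless something else is named, and a barrier is counted from the reactant as the data set optimised it on its own. Bond orders and charges are ours, at B3LYP-D3(BJ)/def2-SVP on the geometries of the RGD1 data set; the energies are that set's own, at B3LYP-D3/TZVP; the set assigned the saddle point to this reaction with a trained classifier, and it reports no path followed from it at a DFT level. The calculation gives a barrier in electronic energy at B3LYP-D3/TZVP in the gas phase (above the reactant as the data set optimised it on its own) that comes to 65.2 kcal/mol. Between the two sides it gives a -0.5 kcal/mol reaction energy in electronic energy at B3LYP-D3/TZVP in the gas phase (between the molecules of the two sides, each as the data set optimised it on its own). For the back reaction it gives a reverse barrier of 65.7 kcal/mol in electronic energy at B3LYP-D3/TZVP in the gas phase (above the product as the data set optimised it on its own).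

The verdicts can now be taken item by item. On the barrier: the blind forecast of 55.0 kcal/mol for the barrier in electronic energy at B3LYP-D3/TZVP in the gas phase (above the reactant as the data set optimised it on its own) was 10.2 kcal/mol too low. On the new carbon-carbon bond: the blind forecast of 2.12 Å for C5-C9 at the transition state was 0.27 Å too short. On the new bond from nitrogen to hydrogen: the forecast of 1.20 Å for N3-H2 was 0.15 Å too long, which counts as a hit. On the position of the saddle point: the blind forecast that the transition state would be central does not hold: the transition state is late.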